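Notes to self on `C[C:2]1([NH2:6])C[CH2:3]1.[H]/[N:7]=[N:5]\[H]>>[H]/[N:6]=[C:2](\C)C[CH2:3][NH:5][NH2:7]`. Start with what the drawing shows. The first partner, `C[C:2]1([NH2:6])C[CH2:3]1`, is a three-membered carbon ring. C2 is the ring carbon that carries both a methyl group and the amino nitrogen N6, and N6 carries H6. C3 is a plain methylene ring carbon next to C2. The second partner, `[H]/[N:7]=[N:5]\[H]`, is nothing but two nitrogens, N5 and N7, joined by a double bond, each with one hydrogen. The product `[H]/N=C(\C)CCNN` is an open chain.

Reading the two sides against each other: the ring bond C3-C2 breaks and the N6-H6 bond breaks. The new bond C3-N5 forms and the new bond N7-H6 forms. C2-N6 rises to a double bond, and N5-N7 drops to a single bond. The reacting atoms form a ring of six atoms at the transition state.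

What would one say without any numbers? The forecaster reasoned that the lone pair on N6 could push toward C2 and help C3 to leave. It reasoned that the methyl group on C2 should support the developing imine carbon. From this it expected the cleavage of the ring bond to run ahead of the hydrogen transfer to N7. The forecaster pictured ring opening as one stage and the hydrogen shift as a second stage, through a single transition state. The forecaster thought that the ring bond would have to be well broken before the hydrogen is ready to move, so the transition state should be late. For the height, the forecaster argued that the opening of the small ring and the lone pair should help, but that the reorganisation of several heavy atoms at once would keep the cost up.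

Now along the path. Conventions, so I do not mix them up later: energies are given in electronic energy at B3LYP-D3(BJ)/def2-SVP in the gas phase, unless something else is named, and a barrier is counted from the complex of the two partners. Also, by bond order is meant the Wiberg bond order in the IAO basis, by charge the IAO charge.

The place to look on the way up is the ring bond beside the two bonds to H6: at 25% of the stretch of the path in which the bonds change the electronic energy at B3LYP-D3(BJ)/def2-SVP in the gas phase is 30.2 kcal/mol above the complex of the two partners, with N7-H6 at 1.91 Å (bond order 0.09), C3-N5 at 2.65 Å (0.14), N6-H6 at 1.03 Å (0.82), C3-C2 at 2.12 Å (0.47). Keep these four bonds in view and compare them yourself with the product end of the stretch, where the thing to check is the contact between C3 and N5 and on which nitrogen H6 sits: at 99% of that stretch the energy is -23.3 kcal/mol, with N7-H6 at 1.03 Å (bond order 0.84), C3-N5 at 1.57 Å (0.96), N6-H6 at 1.89 Å (0.09), C3-C2 at 2.47 Å (0.01).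

Where is the top? The transition state comes at 48% of the stretch of the path in which the bonds change. On the position, the blind forecast that the transition state would be late does not hold: judged by how far the bond changes have come, the transition state is early.

Next question: do the bonds go one after the other? For the two bonds to H6 the calculation says that along the path N6-H6 and N7-H6 change together. For the ring bond against the hydrogen transfer, the blind forecast that C3-C2 would change before N7-H6 along the path holds: along the path N7-H6 lags behind C3-C2. The forecast that the path would run in two stages does not hold: the path has a single stage.

Finally the height of the climb. The path's own top corresponds to a barrier of 33.6 kcal/mol in electronic energy above the complex of the two partners at B3LYP-D3(BJ)/def2-SVP in the gas phase. A single-point energy on the same geometries yields a barrier of 45.4 kcal/mol in electronic energy above the complex of the two partners at ωB97M-V/def2-TZVP//B3LYP-D3(BJ)/def2-SVP in the gas phase. Concerning the height, the blind forecast of 32.0 kcal/mol for the barrier in electronic energy above the complex of the two partners at B3LYP-D3(BJ)/def2-SVP in the gas phase lies 1.6 kcal/mol under the calculated value and counts as a hit.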